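`CC[O:8][C@@:9]1(COC(C)(C)C)[N:6]=[N:7]1`

Two bonds have to break, C9-N6 and C9-N7, in `CC[O:8][C@@:9]1(COC(C)(C)C)[N:6]=[N:7]1>>CC[O:8][C:9]COC(C)(C)C.[N:6]#[N:7]`. None is drawn to form. The reactant contains a three-membered ring, and one ring carbon bears an ethoxy group and a tert-butoxymethyl group. I check the labels. C9 is that carbon, O8 is the ethoxy oxygen, and N6 and N7 are the two ring nitrogens. N6-N7 is drawn double in the ring and triple in the departing dinitrogen. On the product side C9 keeps two bonds, one to O8 and one to the methylene carbon.

The step drawn here, read from left to right, is a loss of dinitrogen from a diazirine to a carbene.

There is one saddle point on this path, and I want to pin down its height. How high is it? How does the number move when I change the kind of energy? From which point do I count? I take these questions one at a time.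

What follows is electronic energy at ωB97M-V/def2-TZVP on geometries from B3LYP-D3(BJ)/def2-SVP in the gas phase wherever nothing else is named, with each barrier counted from the reactant at its lowest located minimum.

I start with the bare electronic energy. The climb to the saddle point comes out as a barrier of 27.2 kcal/mol in electronic energy above the reactant at its lowest located minimum at ωB97M-V/def2-TZVP//B3LYP-D3(BJ)/def2-SVP in the gas phase.

Now the vibrations enter. Zero-point energy is the energy of vibration that a molecule keeps even in its ground state. With that term included, I write down a barrier of 24.8 kcal/mol in electronic energy with zero-point energy above the reactant at its lowest located minimum at ωB97M-V/def2-TZVP//B3LYP-D3(BJ)/def2-SVP in the gas phase.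

Thermal terms are next. The step now carries a barrier of 25.1 kcal/mol in enthalpy above the reactant at its lowest located minimum at ωB97M-V/def2-TZVP//B3LYP-D3(BJ)/def2-SVP in the gas phase.

I move on to free energy and begin with the harmonic treatment. Here I get a barrier of 23.7 kcal/mol in free energy (harmonic, 1 atm) above the reactant at its lowest located minimum at ωB97M-V/def2-TZVP//B3LYP-D3(BJ)/def2-SVP in the gas phase.

I change the standard state and note a barrier of 23.7 kcal/mol in free energy (harmonic, 1 M) above the reactant at its lowest located minimum at ωB97M-V/def2-TZVP//B3LYP-D3(BJ)/def2-SVP in the gas phase.

Then I change the treatment of the low modes and go back to the earlier standard state. That brings me to a barrier of 24.1 kcal/mol in free energy (low modes after Grimme, 1 atm) above the reactant at its lowest located minimum at ωB97M-V/def2-TZVP//B3LYP-D3(BJ)/def2-SVP in the gas phase.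

One more switch of standard state leaves a barrier of 24.1 kcal/mol in free energy (low modes after Grimme, 1 M) above the reactant at its lowest located minimum at ωB97M-V/def2-TZVP//B3LYP-D3(BJ)/def2-SVP in the gas phase.

That settles the kinds of energy, so I turn to the zero of the count. Up to now I have counted from the reactant at its lowest located minimum. The path also has a minimum of its own at its reactant end. From that starting point, the calculation has a barrier of 27.6 kcal/mol in electronic energy above the minimum at the reactant end of the path at ωB97M-V/def2-TZVP//B3LYP-D3(BJ)/def2-SVP in the gas phase.

Where does the step lead? It ends at the carbene `CCO[C]COC(C)(C)C` and dinitrogen `N#N`.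

I note a -2.6 kcal/mol reaction energy in electronic energy between the minima at the two ends of the path at ωB97M-V/def2-TZVP//B3LYP-D3(BJ)/def2-SVP in the gas phase.

I also record a 0.9 kcal/mol reaction energy in electronic energy between the minima at the two ends of the path at B3LYP-D3(BJ)/def2-SVP in the gas phase.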